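Take the reaction as drawn, `CC(=O)[N-:4]/[N+:9](C)=[N:5]/C.CC(=O)O[CH:1]=[CH2:3]>>CC(=O)O[C@H:1]1[N:4](C(C)=O)[N:9](C)[N:5](C)[CH2:3]1`, and look at what sits on the reacting atoms. As drawn, from left to right, this step is a 1,3-dipolar cycloaddition of an azimine to an alkene. What does the azimine bring? It is a chain of three nitrogens. N4, at one end, carries an acetyl group and the formal negative charge; N9, in the middle, carries a methyl group and the formal positive charge; N5, at the other end, carries a methyl group. N9 is double-bonded to N5 and singly bonded to N4. And the alkene? C1 carries one hydrogen and an acetoxy group, attached through oxygen, while C3 is a methylene end with two hydrogens. Neither carbonyl group belongs to the reacting atoms.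

Which bonds change? Two new bonds join the ends of the azimine to the two alkene carbons. N5-C3 forms, linking the nitrogen with the methyl group to the methylene end. N4-C1 forms, linking the nitrogen with the acetyl group to the carbon with the acetoxy group. N5-N9 drops to a single bond, and C3-C1 drops to a single bond. The link from N9 to N4 is drawn single on both sides. At the saddle point the reacting atoms form a ring of five atoms, and the transition state is exo.

What do you get? You get a neutral product with a saturated ring of three nitrogens and two carbons. C1, now a stereocentre, bears the acetoxy group and its hydrogen, N4 the acetyl group, N9 and N5 a methyl group each, and C3 its two hydrogens.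

Electronic energies in the gas phase, barriers from the separated molecules; both levels on geometries from B3LYP-D3(BJ)/def2-SVP. This step's barrier reads 13.6 kcal/mol at M06-2X/def2-TZVP and 13.3 kcal/mol at ωB97M-V/def2-TZVP, a move by -0.3 kcal/mol. That move has a median of -0.6 kcal/mol in its class (154 steps computed alike) and runs from -1.4 kcal/mol to +0.2 kcal/mol in eight of ten: this step lies inside that span. Add the class's median to a barrier at M06-2X/def2-TZVP: in eight of ten or more of these steps the sum lay within 0.8 kcal/mol of the barrier at ωB97M-V/def2-TZVP; on a next step of the class allow for as much. This step's own sum, 13.0 kcal/mol, misses its barrier at ωB97M-V/def2-TZVP by 0.3 kcal/mol: within the allowance.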